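What sits on the reacting atoms? The diene `C/[CH:1]=[CH:5]/[CH:7]=[CH:4]/C` carries a methyl group on each of its end carbons, C1 and C4, and only hydrogen on its inner carbons, C5 and C7. The aldehyde `COC(=O)OC[CH:2]=[O:3]` offers its carbonyl: C2 bears a hydrogen and a methylene that leads through an oxygen to the carbonate group, and O3 bears nothing further. Drawn for the endo path, the reaction is `C/[CH:1]=[CH:5]/[CH:7]=[CH:4]/C.COC(=O)OC[CH:2]=[O:3]>>COC(=O)OC[C@@H:2]1[C@H:1](C)[CH:5]=[CH:7][C@H:4](C)[O:3]1`. What has to change? C1-C2 forms and C4-O3 forms, closing a six-membered ring that holds O3. C1-C5 drops to a single bond, C7-C4 drops to a single bond and C2-O3 drops to a single bond, while C5-C7 rises to a double bond.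

Where, then, is the fork? Both paths make the same two bonds, and they go by the names endo and exo. The endo path ends at `COC(=O)OC[C@H]1O[C@@H](C)C=C[C@H]1C`, and the exo path ends at `COC(=O)OC[C@H]1O[C@H](C)C=C[C@@H]1C`. What could tell them apart?

The forecaster reasoned that a saturated methylene on C2 would offer no orbital reason to favour endo. It thought that repulsion between the chain and the methyl group on C1 would be set against attractive contact of the chain with the diene on the endo path. The forecaster expected that the repulsion would outweigh the contact and that the exo path would have the lower barrier. It thought that neither effect would be large for a flexible chain.

Unless the sentence names something else, read every energy as electronic energy at ωB97M-V/def2-TZVP on geometries from B3LYP-D3(BJ)/def2-SVP in the gas phase and every barrier as measured from the separated molecules. On the ordering of the two paths, the blind forecast that the exo path would have the lower barrier does not hold: the barrier in electronic energy above the separated molecules at ωB97M-V/def2-TZVP//B3LYP-D3(BJ)/def2-SVP in the gas phase on the exo path, 21.9 kcal/mol, is higher than that on the endo path, 20.5 kcal/mol. The blind forecast of 1.3 kcal/mol for the gap by which the exo path would lie below the other, both barriers taken in electronic energy above the separated molecules at ωB97M-V/def2-TZVP//B3LYP-D3(BJ)/def2-SVP in the gas phase, came out 2.7 kcal/mol too large.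

How far apart do the two barriers stand? The barrier in electronic energy above the separated molecules at ωB97M-V/def2-TZVP//B3LYP-D3(BJ)/def2-SVP in the gas phase of the exo path lies 1.4 kcal/mol above that of the endo path, and the endo path is favoured over the exo path, of the paths computed. What of the products that the two paths reach? The reaction energy in electronic energy between the separate, relaxed molecules of the two sides at ωB97M-V/def2-TZVP//B3LYP-D3(BJ)/def2-SVP in the gas phase on the endo path, -29.2 kcal/mol, and that on the exo path, -28.5 kcal/mol, are about the same. And what of the barriers from the method that supplied the geometries? The barrier in electronic energy above the separated molecules at B3LYP-D3(BJ)/def2-SVP in the gas phase on the endo path, 14.3 kcal/mol, and that on the exo path, 15.3 kcal/mol, are about the same.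

The next thing to know is what each saddle point looks like. At both transition states the reacting atoms form a ring of six atoms. The endo path shows lengths of 1.99 Å for C1-C2 and 2.08 Å for C4-O3 at the endo transition state. The exo path shows lengths of 2.05 Å for C1-C2 and 2.04 Å for C4-O3 at the exo transition state. Set side by side, C1-C2 at the exo transition state, 2.05 Å, is longer than that bond at the endo transition state, 1.99 Å, and C4-O3 at the endo transition state, 2.08 Å, is longer than that bond at the exo transition state, 2.04 Å.

How far has each path come at its saddle point? The bond orders are of Wiberg's kind, in the IAO basis and the charges are IAO charges, at B3LYP-D3(BJ)/def2-SVP. C1-C2 is further along than C4-O3 at the endo transition state. For the position along the path, the transition state is central in both paths. Do the atoms that take part in the new bonds carry different charges on the two paths? The two paths are about the same in the charge on C1, the charge on C4, the charge on C2 and the charge on O3, all at the transition state.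

Does the C1-C2 distance at the transition state go along with the barrier in this pair?

In this pair the lower barrier in electronic energy above the separated molecules at ωB97M-V/def2-TZVP//B3LYP-D3(BJ)/def2-SVP in the gas phase goes with the shorter C1-C2 distance at the transition state.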